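Which groups sit at the reacting atoms in `FC(F)(F)[C:1]#[N+:3][O-:2].c1coc([CH:8]=[O:5])n1>>FC(F)(F)[C:1]1=[N:3][O:2][C@@H:8](c2ncco2)[O:5]1`? The carbon C1 of `[O-:2][N+:3]#[C:1]C(F)(F)F` carries a trifluoromethyl group, and its other neighbour is N3, which holds the positive formal charge and bears O2 with the negative one. The aldehyde carbon C8 of `[O:5]=[CH:8]c1ncco1` carries one hydrogen and is joined to an oxazole ring at the carbon between the ring oxygen and the ring nitrogen; its double bond runs to O5.

The step drawn here, read from left to right, is a 1,3-dipolar cycloaddition of a nitrile oxide to a carbonyl group.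

Which bonds change between these atoms? C1-O5 forms, and O2-C8 forms. O5-C8 drops to a single bond. C1-N3 is drawn triple in `[O-][N+]#CC(F)(F)F` and double in `FC(F)(F)C1=NO[C@@H](c2ncco2)O1`.

What is new in the product? A five-membered ring now holds C1, N3, O2, C8 and O5, and the formal charges are gone. C1 bears the trifluoromethyl group, and C8, drawn as a stereocentre, bears its hydrogen and the oxazole ring.

Barriers from the separated molecules, in electronic energy, in the gas phase, on geometries optimised at B3LYP-D3(BJ)/def2-SVP. The barrier of this step: 11.3 kcal/mol at B3LYP-D3(BJ)/def2-SVP; 14.4 kcal/mol at ωB97M-V/def2-TZVP; the move, +3.1 kcal/mol. Eight of ten of the 69 steps of its class computed alike show a move between +1.5 kcal/mol and +3.0 kcal/mol, with a median of +2.2 kcal/mol: this step lies over the upper end of that span. For a next step of this class computed alike: add the class's median to the barrier at B3LYP-D3(BJ)/def2-SVP and allow for 0.8 kcal/mol: in eight of ten or more of these steps the sum lay that near the barrier at ωB97M-V/def2-TZVP. Left as it stands, this step's 11.3 kcal/mol at B3LYP-D3(BJ)/def2-SVP lies 3.1 kcal/mol from its barrier at ωB97M-V/def2-TZVP; adding the median gives 13.5 kcal/mol and leaves 0.9 kcal/mol: outside the allowance. This step is one of the 69 steps counted.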